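I begin with what stays the same on both sides of the step: every bond, every ring, every substituent. Only the placing of groups around one axis changes. Here is compound P: `Clc1c(S[CH2:1][C:6](=[O:3])[N:4]([CH2:5]c2ccc(cc2)C#N)[CH2:2]c2nnc(N)s2)cccc1`. Here is compound Q: `Cc1cc(COc2ccc(S(NC3(CC(NO)=O)[CH2:9][N:7]([C:10](=[O:11])[CH3:12])[CH2:8]3)(=O)=O)cc2)c2c(n1)c(ccc2)F`. Each shows a turn around the carbon-nitrogen bond in a tertiary amide. I read the moving part in each. Both have a carbonyl carbon bonded to an oxygen, to a carbon and to a nitrogen, and that nitrogen carries two carbons of its own. The neural network potential OrbMol v2 produced geometries and energies. Now I look for the differences at the axis. In compound P, C6 carries O3 and C1, and C1 leads through a sulfur to a chlorophenyl ring. N4 carries C5, a benzylic carbon on a cyanophenyl ring, and C2, a methylene on an aminothiadiazole ring. Those two carbons belong to open chains. In compound Q, C10 carries O11 and the methyl carbon C12. N7 sits inside an azetidine ring, tied through C8 and C9 to one ring carbon. That ring carbon carries a hydroxamic acid arm and a sulfonamide, and the sulfonyl group leads through a phenyl ring and an ether to a fluoroquinoline. These molecules differ in more than the groups beside the axis. I follow compound P first. The side of O3 of compound P is held by C5 in the starting form and by C2 in the final form. The group joined through C6-C1 of compound P turns as well. Gas-phase electronic energy is meant, measured from the starting minimum. My first climb ends at a saddle point 20.0 kcal/mol above the start for compound P. Each barrier comes from one starting conformer only. The second minimum of compound P sits 1.8 kcal/mol above the first. At the top of the barrier C6-N4 of compound P comes to 1.43 Å; it is 1.37 Å in the starting form and 1.37 Å in the final form. The potential was built to copy ωB97M-V with def2-TZVPD. Now I turn to the azetidine. The acetyl group is what swings over the ring nitrogen. In the starting form C9 of compound Q stands on the side of O11, and in the final form C8 does. C9 and C8 of compound Q are alike in the drawing, so any gap between the ends comes from the shape of the rest. Next comes a climb of 15.0 kcal/mol to the saddle point for compound Q. I also note a barrier of 13.8 kcal/mol for the way back of compound Q. The second minimum of compound Q sits 1.2 kcal/mol above the first. I track the torsions now. At the top of the barrier the dihedral angle O11-C10-N7-C9 of compound Q comes to 52°; it is about 15° in the starting form and about -150° in the final form. The torsion angle O11-C10-N7-C8 of compound Q moves from about 155° through -49° at the top of the barrier to about -20°. At the top of the barrier both groups on N7 of compound Q lean toward O11, one on each face of the carbonyl plane. Then I check the ring nitrogen. In the starting form the total of the bond angles around N7 of compound Q is 351°, at the top of the barrier about 320°, in the final form 348°. I finish with the bonds at the carbonyl carbon. In the starting form C10-N7 of compound Q is 1.36 Å, at the top of the barrier 1.44 Å, in the final form 1.36 Å. At the top of the barrier C10-O11 of compound Q comes to 1.20 Å; it is 1.22 Å in the starting form and 1.21 Å in the final form. C10-C12 of compound Q reads 1.50 Å at the top of the barrier, against 1.51 Å in the starting form and 1.51 Å in the final form. Each molecule has a single computed saddle point here, and others may exist. I set the two climbs side by side. Compound Q passes over a barrier 5.0 kcal/mol lower than that of compound P.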